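Notes to self on a four-centre fragmentation. What the forecaster could see: the drawn structures, the list of bonds that change, and the setting of the calculation. What it could not see: any energy, length or bond order. The whole step is `C=[C:8](C)[C@H:7](C)[C:1](=O)[NH:9]N>>C[CH:7]=[C:1]=O.C=[C:8](C)[NH:9]N`. The reactant is `C=[C:8](C)[C@H:7](C)[C:1](=O)[NH:9]N`, and the products are `C[CH:7]=[C:1]=O` and `C=[C:8](C)[NH:9]N`.

Reading the drawing myself. In the reactant C7 carries a methyl group and is bonded to both C1 and C8. C1 is the carbonyl carbon and holds N9, which bears a further amino nitrogen. C8 is the inner carbon of the alkene and has a methyl group of its own. Between the two sides, N9-C8 forms, C7-C8 breaks and N9-C1 breaks. C7-C1 rises to a double bond in the ketene product. The reacting atoms C1, C7, C8 and N9 make a ring of four atoms at the transition state.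

Now the forecaster's reasoning. The forecaster reasoned that two sigma bonds are given up while only one sigma bond and one new pi bond come back. It thought that the small ring would be costly to reach. It also reasoned that N9 has to attack a carbon that is not electrophilic, and that N9 would be twisted out of conjugation with the carbonyl group. The forecaster judged the help from the alkene pi system and from the neighbouring amino group to be small. From this it expected a very high barrier. For the geometry, the forecaster pictured C8 bridging C7 and N9, so that C7-C8 should be substantially stretched. It expected N9-C1 to be well elongated too, as C1 would bend toward the linear ketene arrangement. The forecaster argued that ketene formation and the lost amide stabilisation cost energy and that both breaking bonds would be strongly stretched, so it expected a late transition state.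

The energies are electronic energies at B3LYP-D3/TZVP in the gas phase, each side as the set optimised it, each molecule on its own: the energies and the saddle point come from the RGD1 data set, which assigned the saddle point to this reaction with a trained classifier and reports no path followed from it at a DFT level. Ours are the bond orders (Wiberg, IAO basis) and the IAO charges, at B3LYP-D3(BJ)/def2-SVP on the set's geometries.

Geometry comes up as the opening question. The optimised saddle point has C7-C8 measuring 1.89 Å at the transition state. For this carbon-carbon distance, the forecast of 1.95 Å for C7-C8 was 0.06 Å too long, which counts as a hit. The amide bond is next, with N9-C1 measuring 1.58 Å. The forecast of 1.90 Å for N9-C1 was 0.32 Å too long. The new bond completes the ring, with N9-C8 measuring 1.61 Å.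

Bond orders at the same geometry: the bond order of N9-C1 at the transition state, 0.75, is larger than that of C7-C8, 0.56. The forming bond shows a bond order of 0.75 for N9-C8 at the transition state, and the ketene bond shows a bond order of 1.13 for C7-C1.

Then the energies. The computed products side gives a reaction energy of 41.8 kcal/mol. The way back has a reverse barrier of 50.0 kcal/mol above the separate products. In the forward direction the calculation finds a barrier of 91.8 kcal/mol above the reactant. On that height: the blind forecast of 88.0 kcal/mol for the barrier was 3.8 kcal/mol too low.

What remains is how far each bond has changed at the saddle point. For the forming bond, N9-C8 has made 67% of its change in bond order at the transition state. For the two breaking bonds, C7-C8 has made 43% of its change in bond order, and N9-C1 has made 34% of its change in bond order. Over all of them, the three forming and breaking bonds have made 48% of their change in bond order on average. As for where that puts the saddle point, the blind forecast that the transition state would be late does not hold: this is a central transition state.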